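Look at the board with me, where the whole step stands in one line: `O=c1c([CH:5]=[O:1])cc2ccccc2n1CC#Cc1ccc(Cl)cc1.O=[C:8]([C@@H]1CCC[N:10]1[C:9]1=[CH:4]COCC1)[OH:2]>>O=c1c([C@H:5]([OH:1])[C@@H:4]2COCC/[C:9]2=[N+:10]2/CCC[C@H]2[C:8](=O)[O-:2])cc2ccccc2n1CC#Cc1ccc(Cl)cc1`.

The forecaster thought of the acid group on the proline ring as an internal proton donor. Before we follow that thought, read the labels with me. C5 is the formyl carbon of the substrate, and O1 is its oxygen. The nitrogen of the substrate's ring carries a chain with a carbon-carbon triple bond and a chlorophenyl group, and no bond of that chain is on our list. In the pyranone proline enamine, C9 and C4 are the two carbons of the double bond, and N10, the proline nitrogen, sits on C9. The acid group is built on C8, and its oxygen O2 carries H2. What do you see on the right-hand side? C5-C4 is a new bond, O1-H2 is a new bond and H2-O2 is lost, so two bonds form and one breaks. C9-C4 becomes single, N10-C9 rises to a double bond, and O1-C5 becomes a single bond. As drawn, the product has a positive charge on N10 and a negative charge on O2.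

Now back to the forecaster. The forecaster pictured all of this as one event in a compact cyclic arrangement. The forecaster judged the aldehyde on its conjugated pyridone-type ring to be a fairly good electrophile. The enamine was thought to be a strong donor because the nitrogen lone pair would push into C9 and C4. The forecaster reasoned that in the gas phase the step would rely on proton transfer to neutralise the charge building up on O1. The new carbon-carbon bond was expected to be long at the transition state. The forecaster argued that the proton should be drawn across early because the oxygen on C5 would be much more basic than the carboxylate, and that O1-H2 would be only modestly stretched. What would the barrier have to pay for? The forecaster concluded that the main costs would be lost enamine conjugation, charge separation and some ordering of the ring.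

Now we turn to the calculation. What happens here is an addition of a proline enamine to an aldehyde. The origin of both energies and geometries is OrbMol v2, which is a neural network potential. For the energies, gas-phase free energy (low modes treated after Grimme, at 298 K and 1 atm) is meant, measured from the complex of both partners.

How high is the climb? The calculation arrives at a 12.6 kcal/mol barrier. The blind forecast of 13.0 kcal/mol for the barrier turned out 0.4 kcal/mol too high. The step as a whole comes with a 2.8 kcal/mol reaction energy between the minima at either end. A single conformer and arrangement of the partners was followed, and a lower one may exist.

Now for the bonds, and a word on the next numbers: the bond orders are Wiberg's, from GFN2-xTB. What about the new carbon-carbon bond? The product has C5-C4 of length 1.58 Å at the end of the path. The optimised structure of the saddle point gives a C5-C4 bond order of 0.43 at the saddle point and, beside it, C5-C4 at 1.98 Å at the transition state. The forecast of 2.02 Å for C5-C4 lay 0.04 Å too long.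

Next, look around the enamine, where you read a C9-C4 bond order of 1.32 and an N10-C9 bond order of 1.40. On the oxygens you find an O1-C5 bond order of 1.43 and an O2-C8 bond order of 1.25.

And where is the proton? Its two bonds come in with an H2-O2 bond order of 0.65 and an O1-H2 bond order of 0.18. On the donor side, the computation gives H2-O2 of length 0.98 Å at the path's reactant end. On the receiving side, the optimised product has O1-H2 of length 1.00 Å at the end of the path. H2-O2 in the transition structure, 1.04 Å, is shorter than O1-H2, 1.46 Å. The blind guess of 1.20 Å for O1-H2 in the transition structure was 0.26 Å too short. The potential approximates ωB97M-V in def2-TZVPD. A shift fitted to DFT on related steps lowered the energy of the saddle point by three tenths of a kcal/mol.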